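Start with the drawing, which shows what sits on the reacting atoms: `C[C:6](=[CH2:8])[CH2:2][S@@:3](C)=[N:4]C(=O)C#N>>C[C:6]([CH2:8][N:4](C(=O)C#N)[S:3]C)=[CH2:2]`. The step drawn here, read from left to right, is a [2,3] rearrangement of an allyl sulfilimine to an N-allyl sulfenamide. In the reactant, the sulfur S3 is a stereocentre as drawn and carries a methyl group, the methylene carbon C2 and the nitrogen N4, with a double bond drawn to N4. N4 bears a carbonyl group, and the carbonyl carbon bears a cyano group. C2 is joined to C6, which carries a methyl group and a double bond to the methylene end C8. On going to the product, the new bond C8-N4 forms and C2-S3 breaks. C6-C2 rises to a double bond, and C8-C6 drops to a single bond. The link between sulfur and nitrogen is drawn double in the reactant and single in the product. In the product, N4 carries C8, the carbonyl group and S3, and S3 is a sulfur with two single bonds, one to N4 and one to its methyl group. C2 is now the methylene end of the alkene. The zero of every barrier is the reactant at its lowest located minimum; no structure was relaxed in a solvent model: each such model acts on the gas-phase geometries as they are; barriers are told in electronic energy, at B3LYP-D3(BJ)/def2-SVP. In a conductor-like polarizable continuum model of acetonitrile this step's barrier is 18.3 kcal/mol; in the SMD (solvation model based on density) continuum model of acetonitrile it is 17.6 kcal/mol; that makes a shift of -0.7 kcal/mol. Among the steps counted for the class, 70 in all, the shifts centre on a median of -0.7 kcal/mol, with eight of ten inside -0.8 kcal/mol to -0.4 kcal/mol; this step belongs to those counted and lies within that span. Should a further step of the class come up, to get the barrier in the SMD model of acetonitrile, take 0.7 kcal/mol off the one in the conductor-like model of acetonitrile, the margin being 0.3 kcal/mol, the span's greatest distance from the median; the margin is on the shift alone, not on how true either model is. Put to this step, the rule gives 18.3 kcal/mol less 0.7 kcal/mol, or 17.6 kcal/mol: to the tenth the barrier computed in the SMD model of acetonitrile; with nothing taken off the gap would be 0.7 kcal/mol. On the same geometries the more reliable ωB97M-V/def2-TZVP puts this step's gas-phase barrier 11.0 kcal/mol higher than B3LYP-D3(BJ)/def2-SVP does.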